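Bromine is the one substituent of the nitrile oxide `Br[C:8]#[N+:6][O-:9]`, and it sits on C8. The alkene `CC(=O)OC[CH:3]=[C:7](C)C` has two different ends: C7 bears two methyl groups and no hydrogen, while C3 bears one hydrogen and a methylene group that carries the acetate ester through its oxygen. The product as drawn is `CC(=O)OC[C@@H:3]1[O:9][N:6]=[C:8](Br)[C:7]1(C)C`. The step drawn here, read from left to right, is a 1,3-dipolar cycloaddition of a nitrile oxide to an alkene.

In the nitrile oxide, the chain of heavy atoms runs from bromine through C8 and N6 to O9. C8 and N6 are joined by a triple bond, N6 carries a formal positive charge and O9 a formal negative charge. The two end atoms of the unit C8, N6, O9 are the ones that take up new partners, and the alkene provides C7 and C3, joined by a double bond. Two bonds form: C8-C7 and O9-C3. The pairing is the one drawn: the carbon bearing bromine meets the carbon bearing the two methyl groups, and the oxygen meets the carbon bearing the hydrogen and the side chain. C7-C3 drops to a single bond, and C8-N6 is a double bond in the product, which carries no formal charges. New in it is a ring of five atoms, closed by the two new bonds. Bromine stays on C8, C7 now has four carbon neighbours, and C3 is a stereocentre, drawn in one configuration, bearing O9, C7, hydrogen and the side chain. The acetate ester is unchanged.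

Electronic energies in the gas phase, barriers from the separated molecules; both levels on geometries from B3LYP-D3(BJ)/def2-SVP. From B3LYP-D3(BJ)/def2-SVP to B3LYP-D3(BJ)/def2-TZVP this step's barrier goes from 6.5 kcal/mol to 9.0 kcal/mol: by +2.5 kcal/mol. Its class, 1,453 steps computed alike, has a median of +2.9 kcal/mol for that change, with eight of ten from +2.1 kcal/mol to +4.0 kcal/mol: this step lies inside that span. The barrier at B3LYP-D3(BJ)/def2-SVP with the class's median added came within 1.1 kcal/mol of the barrier at B3LYP-D3(BJ)/def2-TZVP in eight of ten or more of these steps: allow for as much on a next step of the class. Held against this step: the sum, 9.4 kcal/mol, lies 0.4 kcal/mol from the barrier at B3LYP-D3(BJ)/def2-TZVP, 9.0 kcal/mol: inside the allowance.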